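Let us read the two molecules as they are drawn, and you will see what there is to ask. The one partner is `CC(=O)[C:5]#[N+:7][O-:2]`. It holds a row of three reacting atoms: carbon C5, then nitrogen N7 with a formal positive charge, then oxygen O2 with a formal negative charge. An acetyl group sits on C5. The other partner is `CC(=O)[C:4]#[CH:9]`. Its triple bond joins C4 and C9; C4 bears an acetyl group too, while C9 bears only a hydrogen.

What comes out? The product is `CC(=O)[c:5]1[n:7][o:2][cH:9][c:4]1C(C)=O`, a ring of five atoms with two acetyl groups on neighbouring carbons, C5 and C4. Read the whole change as `CC(=O)[C:5]#[N+:7][O-:2].CC(=O)[C:4]#[CH:9]>>CC(=O)[c:5]1[n:7][o:2][cH:9][c:4]1C(C)=O`. C5-C4 forms, and O2-C9 forms. These two close the ring. In the drawing, C5-N7 is a triple bond on the left side of the arrow and C4-C9 is one as well; on the right side both belong to the ring.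

Now the open questions. Where on the path does the transition state lie? How long are the two new bonds there? How high is the barrier? And does the path run through any stop on the way?

Two conventions come in here, and you need them for every number that comes next. For the bonds, the bond orders are of Wiberg's kind, in the IAO basis. For the energies, the level is B3LYP-D3(BJ)/def2-SVP in the gas phase and the energies are given in electronic energy, unless something else is named; a barrier is counted from the complex of the two partners.

Take the last question to begin with. What is the shape of the path? In the calculation, the path runs in one stage. The reacting atoms form a ring of five atoms at the transition state.

Now walk along the path from the reactant end, and keep your eye on the two gaps that have to close, the one between the two carbons and the one between oxygen and carbon. Where is the top? You find that the transition state comes at 22% of the stretch of the path in which the bonds change, and judged by how far the bond changes have come, the transition state is early. Look at both gaps at just this place: 22% into the stretch of the path in which the bonds change, the electronic energy at B3LYP-D3(BJ)/def2-SVP in the gas phase stands at 15.0 kcal/mol above the complex of the two partners; C5-C4 is 2.24 Å long (bond order 0.24), O2-C9 is 2.39 Å long (0.18).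

How is each new bond placed on the path? For the carbon-carbon bond, C5-C4 is half changed at 44% of the stretch of the path in which the bonds change. For the oxygen-carbon bond, O2-C9 is half changed at 58% of that stretch.

Go on toward the product end and look at the same two distances again, with the energy beside them. The computed path has this: 74% into the stretch of the path in which the bonds change, the electronic energy at B3LYP-D3(BJ)/def2-SVP in the gas phase stands at 32.5 kcal/mol below the complex of the two partners; C5-C4 is 1.56 Å long (bond order 1.02), O2-C9 is 1.82 Å long (0.79).

That leaves the height of the barrier. The path's own top corresponds to a barrier of 15.0 kcal/mol in electronic energy above the complex of the two partners at B3LYP-D3(BJ)/def2-SVP in the gas phase. A second energy on the same geometries yields a barrier of 16.8 kcal/mol in electronic energy above the complex of the two partners at ωB97M-V/def2-TZVP//B3LYP-D3(BJ)/def2-SVP in the gas phase.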